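What bonds change in the step `COC[C:2](COC)=[O+:3][BH3-:4]>>COC[CH:2](COC)[O:3][BH2:4]`, and what barrier does it have?

C2 carries two methoxymethyl groups and a double bond to O3, and O3 is joined to B4, which carries three hydrogens, H4 among them. As drawn, from left to right, this step is a hydride shift from boron to carbon in the Lewis adduct of a borane and a carbonyl compound.

The reactant `[BH3-:4][O+:3]=[C:2](COC)COC` is one neutral molecule with two formal charges as drawn: O3 bears the positive charge and B4 the negative charge. C2 has three neighbours, namely O3 and the two methylene carbons of the methoxymethyl groups. B4 has four neighbours, namely O3 and its three hydrogens. Each methoxymethyl group is joined to C2 through its methylene carbon, and its oxygen stands one carbon away from C2. The two groups are identical as drawn. None of their atoms carries a label, and none of their bonds changes.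

H4 is the atom that changes partner, and it stays within the one molecule. The B4-H4 bond breaks and the H4-C2 bond forms. C2-O3 drops to a single bond. B4-O3 is drawn as a single bond on both sides of the arrow.

The product `[BH2:4][O:3][CH:2](COC)COC` has the H4-C2 bond as its new bond. C2 now bears the former H4, O3 and the two identical methoxymethyl groups, O3 is a neutral oxygen between C2 and B4, and B4 bears two hydrogens and no formal charge.

Barriers from the reactant at its lowest located minimum, in electronic energy, in the gas phase, on geometries optimised at B3LYP-D3(BJ)/def2-SVP. 17.0 kcal/mol at B3LYP-D3(BJ)/def2-SVP, 15.7 kcal/mol at ωB97M-V/def2-TZVP: this step's barrier moves by -1.3 kcal/mol between the two. Over 30 steps of the class, computed alike, that change has a median of -1.6 kcal/mol; its middle eight tenths run from -2.8 kcal/mol to -0.9 kcal/mol: this step lies inside that span. What to allow for on a next step of this class computed alike: 1.2 kcal/mol around the barrier at B3LYP-D3(BJ)/def2-SVP with the class's median added, as in eight of ten or more of these steps. On this step itself 17.0 kcal/mol with the median added gives 15.4 kcal/mol, 0.3 kcal/mol from the 15.7 kcal/mol at ωB97M-V/def2-TZVP: within that allowance.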